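In `CC[C:8]#[N+:4][CH-:2]/[C:7](C(F)(F)F)=[N:1]/C>>CC[c:8]1[n:4][cH:2][c:7](C(F)(F)F)[n:1]1C`, an ethyl group sits on C8 and a methyl group on N1, the two atoms that the new bond joins, and a trifluoromethyl group sits on C7, the neighbour of N1. The step drawn here, read from left to right, is a ring closure of a C-imidoyl nitrile ylide to an imidazole. The reactant is an open chain of five atoms between those two ends: C8 is triply bonded to N4, N4 is singly bonded to C2, C2 is singly bonded to C7, and C7 is doubly bonded to N1. N4 carries the formal positive charge, and C2, which bears one hydrogen, carries the formal negative charge. C7-N1 drops to a single bond and C2-C7 rises to a double bond, while C8-N4, triple in the reactant, is drawn double in the product. The new bond C8-N1 closes a five-membered ring that holds no formal charge: N1 now bears C8, C7 and its methyl group, and C8 bears N1, N4 and its ethyl group. The geometries come from B3LYP-D3(BJ)/def2-SVP; the barriers, electronic energies in the gas phase, count from the reactant at its lowest located minimum. Between B3LYP-D3(BJ)/def2-SVP and ωB97M-V/def2-TZVP this step's barrier moves by -0.6 kcal/mol: from 1.1 kcal/mol to 0.5 kcal/mol. The median move among 77 steps of its class computed alike is -0.5 kcal/mol; eight of ten of those steps lie between -1.1 kcal/mol and +1.0 kcal/mol: this step lies inside that span. A small median move, -0.5 kcal/mol: the allowance is what to mind; take the barrier at B3LYP-D3(BJ)/def2-SVP of a next step computed alike and add the median of its class; the barrier at ωB97M-V/def2-TZVP should lie within 1.5 kcal/mol of that: eight of ten or more of the counted steps lay inside. This step's own barriers, 1.1 kcal/mol at B3LYP-D3(BJ)/def2-SVP and 0.5 kcal/mol at ωB97M-V/def2-TZVP, differ by 0.6 kcal/mol; the sum with the median is 0.6 kcal/mol, 0.1 kcal/mol the distance left: within the allowance. This step belongs to the 77 steps counted.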